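The reactant end of the path holds two separate molecules, and the whole change as drawn is `C[N-:7][N+:2]#[C:1]c1ccc(F)cc1.CCO[C:8]#[CH:4]>>CCO[c:8]1[n:7](C)[n:2][c:1](-c2ccc(F)cc2)[cH:4]1`. The step drawn here, read from left to right, is a 1,3-dipolar cycloaddition of a nitrile imine to an alkyne.

One molecule, `C[N-:7][N+:2]#[C:1]c1ccc(F)cc1`, carries a para-fluorophenyl ring on C1. A triple bond joins C1 to N2, and a single bond joins N2 to N7. N2 bears the formal positive charge, while N7 bears the formal negative charge and a methyl group. The other molecule, `CCO[C:8]#[CH:4]`, is a terminal alkyne: C4 bears one hydrogen, C8 bears the ethoxy group, and a triple bond joins C4 to C8.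

The product is `CCO[c:8]1[n:7](C)[n:2][c:1](-c2ccc(F)cc2)[cH:4]1`. Its ring has five members, two of them adjacent nitrogen atoms. The drawing shows no bond that breaks, and every atom of both molecules reappears in the product. C1 and N7 are the two ends of the three-atom unit C1, N2, N7, and C4 and C8 are the two ends of the triple bond of the alkyne. Each end of that unit meets one end of the triple bond: C1 meets C4, and N7 meets C8. Two bonds form, C1-C4 and N7-C8, and each joins one molecule to the other. C1-N2 and C4-C8, drawn as triple bonds on the left, are ring bonds on the right. C1 keeps its fluorophenyl ring, N7 keeps its methyl group, and C8 keeps the ethoxy group. In the ring, then, the ethoxy-bearing C8 stands next to the methyl-bearing N7, and C4, with its hydrogen, stands between C1 and C8.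

What follows is electronic energy at B3LYP-D3(BJ)/def2-SVP in the gas phase wherever nothing else is named, with each barrier counted from the complex of the two partners. The charges are IAO charges and the bond orders are of Wiberg's kind, in the IAO basis. The pairs to look at along the path are C1 with C4 and N7 with C8. At 1% of the stretch of the path in which the bonds change the electronic energy at B3LYP-D3(BJ)/def2-SVP in the gas phase is 7.8 kcal/mol above the complex of the two partners, with C1-C4 at 2.56 Å (bond order 0.07), N7-C8 at 2.73 Å (0.06). The path runs in one stage.

Where does the transition state lie? The transition state lies at 17% of the stretch of the path in which the bonds change. How far have the bond changes come there? Judged by how far the bond changes have come at the transition state, 14% on average (under 40% early, over 60% late), the transition state is early; the per cent of the stretch says where it lies on the way, which is another measure. How high does the transition state stand? The climb comes out as a barrier of 10.2 kcal/mol in electronic energy above the complex of the two partners at B3LYP-D3(BJ)/def2-SVP in the gas phase. Beside it stands a barrier of 12.2 kcal/mol in electronic energy above the complex of the two partners at ωB97M-V/def2-TZVP//B3LYP-D3(BJ)/def2-SVP in the gas phase.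

The pairs C1 with C4 and N7 with C8 are the ones to look at once more. At 52% of the stretch of the path in which the bonds change the electronic energy at B3LYP-D3(BJ)/def2-SVP in the gas phase is 16.7 kcal/mol below the complex of the two partners, with C1-C4 at 1.82 Å (bond order 0.82), N7-C8 at 2.14 Å (0.55). At 52% of that stretch the path is not yet at its end: the energy there lies 96.8 kcal/mol above the minimum at the product end of the path. The calculation gives a reaction energy in electronic energy between the minima at the two ends of the path at B3LYP-D3(BJ)/def2-SVP in the gas phase that comes to -113.5 kcal/mol.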